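Student: In this step, `C/[N:6]=[N+:4](\C)[N-:3]C(=O)C(F)(F)F.C1CC1[CH:1]=[CH2:2]>>C[N:6]1[N:4](C)[N:3](C(=O)C(F)(F)F)[CH2:2][C@@H:1]1C1CC1`, what is attached to the reacting atoms, and which of them end up bonded to each other?

Tutor: Take the groups on the reacting atoms one at a time. In `C/[N:6]=[N+:4](\C)[N-:3]C(=O)C(F)(F)F`, a chain of three nitrogen atoms, N6 at one end bears a methyl group, N4 in the middle bears another, and N3 at the other end bears a trifluoroacetyl group, a carbonyl carbon joined to a carbon with three fluorine atoms. In `[CH2:2]=[CH:1]C1CC1`, C1 bears a hydrogen and a cyclopropyl group, and C2 is a methylene end.

The step drawn here, read from left to right, is a 1,3-dipolar cycloaddition of an azimine to an alkene.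

As drawn, the azimine has a double bond between N6 and N4, a formal positive charge on N4 and a formal negative charge on N3. The alkene has its double bond between C1 and C2. The left side holds these two molecules, and the right side holds one neutral molecule, `C[N:6]1[C@@H:1](C2CC2)[CH2:2][N:3](C(=O)C(F)(F)F)[N:4]1C`, with no formal charges. On the product side, two new bonds appear. N6-C1 forms, joining one end of the nitrogen chain to the carbon with the cyclopropyl group. N3-C2 forms, joining the other end of the chain to the methylene carbon. N6-N4 drops to a single bond, and C1-C2 drops to a single bond. The product ring has five members: N6, N4, N3, C2 and C1. C1 is drawn as a stereocentre, with N6, C2, a hydrogen and the cyclopropyl group around it.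

By reaction energy is meant the difference between the separate, relaxed molecules of the two sides; the energies are electronic, in the gas phase; the two levels differ in how the energy is computed, not in the structures: the geometries are those of B3LYP-D3(BJ)/def2-SVP. This step's reaction energy is -42.8 kcal/mol at B3LYP-D3(BJ)/def2-SVP and -32.6 kcal/mol at B3LYP-D3(BJ)/def2-TZVP: the reaction energy shifts by +10.2 kcal/mol. Over 232 counted steps of this class, the shift has a median of +10.0 kcal/mol, eight of ten from +8.5 kcal/mol to +11.5 kcal/mol; this step is among those counted and lies inside that span. Given a further step of the class, the estimate of the reaction energy at B3LYP-D3(BJ)/def2-TZVP is the value at B3LYP-D3(BJ)/def2-SVP plus 10.0 kcal/mol, allowing 1.5 kcal/mol, that span's farthest reach from its median; it is the shift's spread that the margin measures: how near either level comes to the true value is another matter. On this step: -42.8 kcal/mol plus 10.0 kcal/mol gives -32.8 kcal/mol; the value computed at B3LYP-D3(BJ)/def2-TZVP is -32.6 kcal/mol, 0.2 kcal/mol away, inside the margin. On the same geometries the more reliable ωB97M-V/def2-TZVP gives this step a reaction energy of -44.4 kcal/mol.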